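On the left of `C[C:2]([CH:5]=[CH2:3])=[CH2:1].Fc1cccc(C[CH:7]=[O:4])c1>>C[C:2]1=[CH:5][CH2:3][C@H:7](Cc2cccc(F)c2)[O:4][CH2:1]1` the diene carries a methyl group on C2, right beside its methylene end C1, while the other methylene end, C3, sits on C5, which bears one hydrogen. The aldehyde has its carbonyl carbon C7 bonded to O4, to one hydrogen and to a methylene group, and that methylene leads to a benzene ring with fluorine in the meta position. Reading across the arrow, C3-C7 forms and C1-O4 forms, so each methylene end of the diene takes one end of the carbonyl group. C3-C5 drops to a single bond, C2-C1 drops to a single bond, C7-O4 drops to a single bond and C5-C2 rises to a double bond. The product is a six-membered ring holding O4, with the methyl group on C2 and the fluorinated benzyl arm on C7.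

The step drawn here, read from left to right, is a hetero-Diels-Alder reaction of a diene with a heterodienophile.

The saddle point and the minima on both sides were optimised at B3LYP-D3(BJ)/def2-SVP in gas phase, and every other level is a single point on those structures. At the saddle point the reacting atoms form a ring of six atoms, and the arrangement is exo. A chemist who lifts a barrier out of a paper has plain questions to ask. How high is this barrier at the geometry's own level? What becomes of it when the basis set is swapped, when the functional is swapped, or when both are? And what does each level say of the reaction energy?

Energies are given in electronic energy at B3LYP-D3(BJ)/def2-SVP in the gas phase and a barrier is counted from the separated molecules, unless something else is named.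

The shifts come ahead of the barriers themselves. The first level keeps the functional and swaps the basis set. Set against B3LYP-D3(BJ)/def2-SVP, B3LYP-D3(BJ)/def2-TZVP//B3LYP-D3(BJ)/def2-SVP raises the barrier, counted from the separated molecules, by 4.6 kcal/mol; both barriers are in electronic energy in the gas phase. The second level swaps both functional and basis set. Set against B3LYP-D3(BJ)/def2-SVP, M06-2X/6-31G(d)//B3LYP-D3(BJ)/def2-SVP raises the barrier, counted from the separated molecules, by 2.7 kcal/mol; both barriers are in electronic energy in the gas phase. The third level keeps the basis set and swaps the functional. Set against B3LYP-D3(BJ)/def2-SVP, PBE0-D3(BJ)/def2-SVP//B3LYP-D3(BJ)/def2-SVP lowers the barrier, counted from the separated molecules, by 1.9 kcal/mol; both barriers are in electronic energy in the gas phase.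

Now the barriers, in the same order, starting from the geometry's own level. Before any swap, the step needs a barrier of 19.5 kcal/mol at B3LYP-D3(BJ)/def2-SVP in the gas phase, in electronic energy, above the separated molecules. Swapping the basis set leaves the step with a barrier of 24.1 kcal/mol at B3LYP-D3(BJ)/def2-TZVP//B3LYP-D3(BJ)/def2-SVP in the gas phase, in electronic energy, above the separated molecules. The calculation with both swapped comes to a barrier of 22.2 kcal/mol at M06-2X/6-31G(d)//B3LYP-D3(BJ)/def2-SVP in the gas phase, in electronic energy, above the separated molecules. Swapping the functional alone leaves a barrier of 17.6 kcal/mol at PBE0-D3(BJ)/def2-SVP//B3LYP-D3(BJ)/def2-SVP in the gas phase, in electronic energy, above the separated molecules.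

Where does the finished ring stand against the two starting molecules at each of these levels? The geometry's own level has a reaction energy of -29.4 kcal/mol at B3LYP-D3(BJ)/def2-SVP in the gas phase, in electronic energy, between the separate, relaxed molecules of the two sides. The swapped basis set comes with a reaction energy of -21.5 kcal/mol at B3LYP-D3(BJ)/def2-TZVP//B3LYP-D3(BJ)/def2-SVP in the gas phase, in electronic energy, between the separate, relaxed molecules of the two sides. With both swapped, the step shows a reaction energy of -35.1 kcal/mol at M06-2X/6-31G(d)//B3LYP-D3(BJ)/def2-SVP in the gas phase, in electronic energy, between the separate, relaxed molecules of the two sides. The swapped functional closes the series with a reaction energy of -38.1 kcal/mol at PBE0-D3(BJ)/def2-SVP//B3LYP-D3(BJ)/def2-SVP in the gas phase, in electronic energy, between the separate, relaxed molecules of the two sides. Outside that comparison, ωB97M-V/def2-TZVP, which benchmarks usually find more accurate, gives this step a barrier of 26.3 kcal/mol and a reaction energy of -28.9 kcal/mol on the same geometries.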